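The bonds to be made and broken are read from the labelled step `c12[C@@]34C(O[C@H](C(c1cc(C(C)C)c(OC[CH:8]=[CH2:1])[c:2]2)=O)[C@H]4C(C)(CCC3)C)=O>>C1(O[C@@H]2C(c3c([c:2]4[C@@H:8](COc4c(C(C)C)c3)[CH2:1])[C@]13CCCC(C)(C)[C@@H]32)=O)=O`. C8-C2 forms and no bond breaks; C1-C8, the double bond of the allyl group, falls to a single bond. The reaction is a five-membered ring closure by an aryl radical on an allyl group. The radical centre in the reactant is C2, an aromatic carbon. One ring neighbour of C2 carries the ether oxygen of the allyl group, and the other carries a quaternary carbon of the fused polycyclic framework. An isopropyl group stands on the aromatic carbon next to the one bearing the oxygen. A methylene group joins the oxygen to C8, the inner alkene carbon, and C1 is the terminal methylene. In the product, C8 is a ring carbon bearing C1 as a side methylene, and C1 carries the radical. How far apart are C8 and C2 in the transition state, and how much has C1-C8 stretched there? The allyl double bond appears as C1-C8 at 1.32 Å at the reactant end. The calculation places C8-C2 at 2.30 Å in the transition structure, alongside C1-C8 at 1.35 Å at the saddle point. The same two bonds appear as C8-C2 at 1.53 Å at the path's end and C1-C8 at 1.49 Å at the path's product end. What is the barrier, and where does the step finish in energy? For the energies, the zero is the minimum at the start of the path, in gas-phase free energy (low modes treated after Grimme, at 298 K and 1 atm). Both geometries and energies are those of OrbMol v2, which is a neural network potential. Closing the ring requires a barrier that comes to 4.4 kcal/mol. The balance of the step is a reaction energy that comes to -28.3 kcal/mol between the two end minima. The barrier comes from one initial conformer. The potential aims to copy ωB97M-V/def2-TZVPD.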